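Note to self, reading the drawing for what sits on the reacting atoms: `FC(F)(F)c1cccc(-c2cccc[c:8]2[N+:7]#[C-:6])c1>>FC(F)(F)c1cccc(-c2cccc[c:8]2[C:6]#[N:7])c1`. C8 is a benzene ring carbon, and it carries no hydrogen on either side of the arrow. On the left its substituent is an isocyano group, attached through N7, with C6 as the terminal atom. One ring neighbour of C8 is a plain ring carbon with a hydrogen on it. The other ring neighbour carries the second benzene ring, which puts the group at C8 ortho to the link between the rings. That second ring has a trifluoromethyl group meta to the same link. As drawn, from left to right, this step is a rearrangement of an isocyanide to a nitrile.

Now the account, atom by atom. Both molecules are built from two six-membered rings joined by a single bond, and each ring has four hydrogens. In the reactant, N7 is drawn with a formal positive charge and C6 with a formal negative charge. N7 has two neighbours, C8 and C6, and C6 has N7 as its one neighbour. In the product, neither atom carries a formal charge. There C6 is the atom attached to the ring, and N7 is the terminal atom of a cyano group. Comparing the two sides gives one bond that forms and one that breaks: C8-C6 forms, and C8-N7 breaks. N7 and C6 stay bonded to each other on both sides, drawn with a triple bond each time, so the two-atom unit stays whole and the difference is which of its ends the ring carbon holds. Both sides have the same atoms, so the two molecules are isomers. The rest of the drawing is identical across the arrow: the link between the rings, the ring hydrogens, and the trifluoromethyl group with its three fluorines. None of those atoms has a label, and no bond to them changes. So the whole step comes down to three labelled atoms, with the second ring as the neighbouring substituent on one side of C8 and a ring hydrogen's carbon on the other.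

Energies are electronic, at B3LYP-D3(BJ)/def2-SVP in the gas phase, counted from the minimum at the reactant end of the path; how far a bond has come means the share made of its change in Wiberg bond order between the path's two ends. 42.2 kcal/mol up to the saddle point, -19.4 kcal/mol from end to end of the path. The saddle point has C8-C6 at 1.64 Å (bond order 0.69) and C8-N7 at 1.79 Å (bond order 0.45). At the saddle point the two forming and breaking bonds have come 61% of their way on the mean; its class, 195 steps computed alike, has a median of 61%, with eight of ten from 53% to 62%: this step lies at that median. Beside two other classes computed alike, from the most downhill on, each with its median reaction energy and the median of how far the bonds have come at its saddle points: a Curtius rearrangement, 165 steps: -47.7 kcal/mol, 35%; this step's class, 195 steps: -19.3 kcal/mol, 61%; a [1,5]-sigmatropic hydrogen shift, 508 steps: -3.4 kcal/mol, 49%. On a next step of this step's class allow for 8 points to either side of the class's median: eight of ten or more of its steps lie within that. At the more reliable ωB97M-V/def2-TZVP the median reaction energy for the Curtius rearrangement would be about -56 kcal/mol in place of -47.7 kcal/mol.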